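`COC(=O)[c:8]1[n:4][n:10][cH:9][n:5][n:7]1.c1ccc([C:2]#[CH:11])nc1`

Which bonds have to be made and broken around C8, C9, C2 and C11 in the step `COC(=O)[c:8]1[n:4][n:10][cH:9][n:5][n:7]1.c1ccc([C:2]#[CH:11])nc1>>COC(=O)[C@:8]12[N:4]=[N:10][C@H:9]([N:5]=[N:7]1)[CH:11]=[C:2]2c1ccccn1`?

The step drawn here, read from left to right, is a Diels-Alder reaction of an azine with an alkyne.

C8-C2 forms and C9-C11 forms; these are the two new bonds of the product side. No two atoms bonded on the reactant side stand apart on the product side, and what is given up lies within multiple bonds. The azine is a six-membered ring of two carbons, C8 and C9, and four nitrogens, N4, N10, N5 and N7, with C8 and C9 facing each other across the ring. C8 carries the methyl ester group and C9 carries a hydrogen. The other reactant is a pyridine ring with an alkyne on the carbon next to the ring nitrogen: C2 is the alkyne carbon attached to the pyridine ring, and C11 is the terminal alkyne carbon, which carries a hydrogen. C2-C11 is a triple bond on the reactant side and a double bond on the product side. C8-N4, C8-N7, N5-C9 and N10-C9 each drops to a single bond. N4-N10 rises to a double bond, and N7-N5 rises to a double bond. The product is a bicycle with C8 and C9 as its bridgeheads, joined by three bridges of two atoms each: N4-N10, N7-N5 and C2-C11. The ester group stays on one bridgehead, and the pyridine ring stands on C2 of the carbon bridge.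

The energies are electronic, in the gas phase; each reaction energy is taken between the separate, relaxed molecules of the two sides; one set of geometries, optimised at B3LYP-D3(BJ)/def2-SVP, serves both levels.

The reaction energy of this step is -45.9 kcal/mol at B3LYP-D3(BJ)/def2-SVP, -39.8 kcal/mol at B3LYP-D3(BJ)/def2-TZVP, a shift of +6.1 kcal/mol.

Within the class, over 182 counted steps, the shift has a median of +5.2 kcal/mol, eight of ten from +4.1 kcal/mol to +6.1 kcal/mol; this step is among those counted and lies at the upper end of that span.

With a further step of this class in hand, the class's rule gives that step's reaction energy at B3LYP-D3(BJ)/def2-TZVP as the one at B3LYP-D3(BJ)/def2-SVP plus 5.2 kcal/mol; 1.1 kcal/mol is the margin, that span's farthest reach from its median; it is the shift's spread that the margin measures: how near either level comes to the true value is another matter.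

Worked on this step, -45.9 kcal/mol plus 5.2 kcal/mol makes -40.7 kcal/mol; the calculation at B3LYP-D3(BJ)/def2-TZVP has -39.8 kcal/mol, 0.9 kcal/mol away, inside the margin; without the median shift the two values lie 6.1 kcal/mol apart.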